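`COc1cccc([C@@:4]2(C)[CH:2]=[CH:1][CH2:7][S:3]2(=O)=O)c1>>COc1cccc(/[C:4](C)=[CH:2]/[CH:1]=[CH2:7])c1.O=[S:3]=O`

`CC(C)C[C@@:4]1(C)[CH:2]=[CH:1][CH2:7][S:3]1(=O)=O>>CC(C)C/[C:4](C)=[CH:2]/[CH:1]=[CH2:7].O=[S:3]=O`

Read from left to right, both reactions drawn here are of one class: each is a cheletropic loss of sulfur dioxide from a 3-sulfolene to a diene.

The 3-methoxyphenyl member and the isobutyl member share one five-membered ring. Its atoms are, in sequence, S3, C4, C2, C1 and C7. S3 is bonded to C4 and to C7 and carries two oxygen atoms by double bonds. C2-C1 is the double bond of the ring, C7 is a methylene carbon, and C4 carries a methyl group in both reactants.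

The same two bonds break in both reactions: C4-S3 breaks and C7-S3 breaks. S3 departs with its two oxygen atoms as sulfur dioxide, the second product of each reaction. No two atoms that are apart in the reactant are bonded in the products. In the chain of four carbons that remains, C4-C2 rises to a double bond, C2-C1 drops to a single bond, and C1-C7 rises to a double bond. The resulting diene has a methylene end at C7.

The one group that is changed stands on C4, directly on an atom whose bond to S3 breaks. In the 3-methoxyphenyl member it is a benzene ring, attached through one ring carbon, with the methoxy group further off at the meta position. In the isobutyl member it is a saturated, branched chain of four carbons, attached through its methylene carbon. This group and the methyl group remain on C4 in the diene.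

Each structure is the one optimised at B3LYP-D3(BJ)/def2-SVP, whatever the level of its energy; a barrier means, for both members, the height above the reactant at its lowest located minimum; no lower barrier is named where the two lie within 1.0 kcal/mol; every barrier below is an electronic energy in the gas phase.

At M06-2X/def2-TZVP, the 3-methoxyphenyl member has a barrier of 31.3 kcal/mol and the isobutyl member one of 34.0 kcal/mol: the 3-methoxyphenyl member has the lower barrier, by 2.7 kcal/mol.

The 3-methoxyphenyl member's barrier stands at 33.7 kcal/mol and the isobutyl member's at 36.0 kcal/mol at ωB97M-V/def2-TZVP; the 3-methoxyphenyl member's is the lower by 2.3 kcal/mol.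

The barriers move by +2.4 kcal/mol for the 3-methoxyphenyl member and by +2.0 kcal/mol for the isobutyl member between M06-2X/def2-TZVP and ωB97M-V/def2-TZVP; the isobutyl member's barrier less the 3-methoxyphenyl member's makes a gap of +2.7 kcal/mol before the change and of +2.3 kcal/mol after, a move of 0.4 kcal/mol.

With 397 pairs of 293 reactions of this class counted, a barrier's move has a median size of 2.1 kcal/mol, a gap's move one of 0.2 kcal/mol, and eight of ten gaps move by no more than 0.4 kcal/mol; among the 240 pairs with a called gap at M06-2X/def2-TZVP the order is the same at ωB97M-V/def2-TZVP for 227, the other way round for none and too close to call for 13; this pair is among those counted.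

Where a further pair of the class comes in, the gap at M06-2X/def2-TZVP carries over to ωB97M-V/def2-TZVP as it is, within 0.4 kcal/mol in eight cases of ten; the barriers themselves move at least twice as far: 2.1 kcal/mol in the median against 0.2 kcal/mol; none of these numbers says how accurate either level is.

This pair's gap moves by 0.4 kcal/mol, within the allowance of 0.4 kcal/mol; the order of the two holds, with the 3-methoxyphenyl member the lower at M06-2X/def2-TZVP as at ωB97M-V/def2-TZVP.

How often such an estimate holds was counted on some computed cases of the class; for further cases it may hold less often.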